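The 3-fluorophenyl member: `C[C:1]1=[C:5](c2cccc(F)c2)[C@@H:9]2CC[C@H:8]1[C:3]2=[O:4]>>C[C:1]1=[CH:8]CC[CH:9]=[C:5]1c1cccc(F)c1.[C-:3]#[O+:4]`. The 2-pyridyl member: `C[C:1]1=[C:5](c2ccccn2)[C@H:9]2CC[C@@H:8]1[C:3]2=[O:4]>>C[C:1]1=[CH:8]CC[CH:9]=[C:5]1c1ccccn1.[C-:3]#[O+:4]`. Read from left to right, both reactions drawn here are of one class: each is a cheletropic loss of carbon monoxide from a cyclic ketone to a diene.

Handedness aside, the single change between the two structures is the aromatic group on C5: the 3-fluorophenyl member carries a benzene ring with fluorine meta to the point of attachment, and the 2-pyridyl member carries a pyridine ring joined through the carbon next to its nitrogen. The bicyclic cores are drawn as mirror images, but the hand is arbitrary: either enantiomer of each ketone reacts in the same way. The ring skeleton, the methyl group and the ketone are common to both. Each reactant is a bridged bicyclic ketone: a six-membered carbocycle with one ring double bond, spanned between two opposite ring positions by a one-carbon carbonyl bridge. C3 is the carbonyl carbon and O4 its oxygen; C8 and C9 are the bridgeheads, each bonded to C3. C1 bears the methyl group and is joined to C8, C5 is joined to C9, and C1 and C5 share the double bond. Two methylene groups link C8 to C9. In both reactions two bonds break, C9-C3 and C8-C3, and no bond forms between atoms that stand apart in the ketone. C3-O4 is drawn double in the ketone and triple in carbon monoxide. In the same step C9-C5 rises to a double bond, C1-C8 rises to a double bond, and C5-C1 drops to a single bond. The changed group sits on C5, an atom that keeps all its bonded neighbours, one bond away from C9, which loses C3. The products are carbon monoxide and a conjugated cyclohexadiene bearing the methyl group on C1 and the aromatic group on C5.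

All barriers here are electronic energies in the gas phase; no structure is optimised anew for either level: the geometries are those of B3LYP-D3(BJ)/def2-SVP; at 1.0 kcal/mol or less a gap counts as too close to call; a barrier means, for both members, the height above the reactant at its lowest located minimum. The 3-fluorophenyl member's barrier stands at 36.5 kcal/mol and the 2-pyridyl member's at 37.7 kcal/mol at B3LYP-D3(BJ)/def2-SVP, a gap of 1.2 kcal/mol with the 3-fluorophenyl member as the lower. At B3LYP-D3(BJ)/def2-TZVP the calculation gives 33.5 kcal/mol for the 3-fluorophenyl member and 34.1 kcal/mol for the 2-pyridyl member: 0.6 kcal/mol apart, and so too close to call. Between B3LYP-D3(BJ)/def2-SVP and B3LYP-D3(BJ)/def2-TZVP the two barriers move by -3.0 kcal/mol (the 3-fluorophenyl member) and -3.6 kcal/mol (the 2-pyridyl member); with its sign, as the 2-pyridyl member's barrier less the 3-fluorophenyl member's, the gap reads +1.2 kcal/mol and then +0.6 kcal/mol: a move of 0.6 kcal/mol. For the 320 pairs counted in this class, which 264 reactions make up, barriers move by 3.4 kcal/mol in the median, gaps by 0.2 kcal/mol, each taken without its sign; in eight of ten pairs the gap moves by 0.5 kcal/mol at most; 131 of the pairs have a gap that is called at B3LYP-D3(BJ)/def2-SVP: at B3LYP-D3(BJ)/def2-TZVP the order is kept in 107 of these, turned round in none and too close to call in 24; the count takes in this pair too. As for a further pair of this class, the gap at B3LYP-D3(BJ)/def2-SVP stands for the gap at B3LYP-D3(BJ)/def2-TZVP, give or take 0.5 kcal/mol in eight cases of ten; against a gap's 0.2 kcal/mol, a barrier's own median move is 3.4 kcal/mol: twice as much or more; what is counted is what the change of level does to a pair's gap, not the error of either level. For this pair the gap's move is 0.6 kcal/mol: beyond the 0.5 kcal/mol that covers eight cases of ten; the order of the two is called at B3LYP-D3(BJ)/def2-SVP and too close to call at B3LYP-D3(BJ)/def2-TZVP.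

How often such an estimate holds was counted on some computed cases of the class; for further cases it may hold less often.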